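Bonds to make and break in `C[CH:5]=[CH2:6].N[CH2:7][C:9](N)(O)[OH:1]>>N[C:9](O)=[O:1].C[CH2:5][CH2:6][CH2:7]N`: H1-C5 and C7-C6 form, O1-H1 and C9-C7 break. A class means here the same pattern of bonds that form, break or change their order, between the same elements; its members are steps of two public data sets, computed anew.

Who's who, for later me. The alkene `[CH2:6]=[CH:5]C` is propene. Its C5-C6 double bond has a methyl group and one hydrogen on C5, while C6 is the methylene end with two hydrogens. The partner `N[CH2:7][C:9](N)(O)[OH:1]` is a two-carbon chain with nothing but single bonds. C7 is a methylene carbon carrying an amino group, and it is bonded to C9. C9 has four substituents: C7, a second amino group, a plain hydroxyl group, and the hydroxyl group made up of O1 and H1. Neither molecule has a ring or a formal charge as drawn.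

Beyond the two bonds that form and the two that break, two bonds change order: C9-O1 rises to a double bond and C5-C6 drops to a single bond. H1 moves from O1 to C5, the carbon with the methyl group. C7, with its amino group, moves from C9 to C6, the methylene end of the alkene. All of this happens in the same step, and at the saddle point the reacting atoms form a ring of six atoms, H1, O1, C9, C7, C6 and C5 in that sequence.

Two molecules come out. One is carbamic acid, `N[C:9](=[O:1])O`, with a new carbonyl group at C9. The other is butylamine, `C[CH2:5][CH2:6][CH2:7]N`, whose new C7-C6 bond gives an unbranched four-carbon chain, and whose C5 now bears the former H1.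

The geometries come from B3LYP-D3(BJ)/def2-SVP; the barriers, electronic energies in the gas phase, count from the separated molecules. Between B3LYP/def2-SVP and B3LYP-D3(BJ)/def2-SVP this step's barrier moves by -6.8 kcal/mol: from 84.4 kcal/mol to 77.6 kcal/mol. Eight of ten of the 68 steps of its class computed alike show a move between -8.1 kcal/mol and -5.6 kcal/mol, with a median of -6.6 kcal/mol: this step lies inside that span. A next step of this class computed alike: its barrier at B3LYP/def2-SVP plus the class's median, give or take 1.5 kcal/mol, is what to expect at B3LYP-D3(BJ)/def2-SVP: it held in eight of ten or more of these steps. For this step the sum is 77.8 kcal/mol and the barrier at B3LYP-D3(BJ)/def2-SVP 77.6 kcal/mol: 0.2 kcal/mol apart, within the allowance; with nothing added the two barriers lie 6.8 kcal/mol apart; this step is itself among the 68 steps counted. This step's barrier is better taken from ωB97M-V/def2-TZVP, which on the same geometries gives 92.5 kcal/mol.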